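`O=[S@:3]1[CH2:2][C:9](c2ccoc2)=[CH:1][CH2:4][O:7]1>>O=[S:3]=[O:7].c1cc([C:9](=[CH2:2])[CH:1]=[CH2:4])co1`

`O=[S@@:3]1[CH2:2][CH:9]=[CH:1][CH2:4][O:7]1>>O=[S:3]=[O:7].[CH2:2]=[CH:9][CH:1]=[CH2:4]`

Each of the two reactions drawn here, read from left to right, is a retro-hetero-Diels-Alder loss of sulfur dioxide from a sultine to a diene.

The single change between the two reactants stands on C9: the 3-furyl member carries a 3-furyl ring there, and the hydrogen member carries a hydrogen atom. Each reactant is a six-membered ring of S3, C2, C9, C1, C4 and O7, with a double bond between C9 and C1 and a second oxygen atom doubly bonded to S3 outside the ring. C2 and C4 are methylene carbons; C2 is attached to S3, and C4 is attached to O7, which closes the ring through its bond to S3. The same bonds change in both members. C2-S3 breaks and C4-O7 breaks, and no bond forms between atoms that were unbonded. C2-C9 rises to a double bond, C1-C4 rises to a double bond, O7-S3 rises to a double bond, and C9-C1 drops to a single bond. The changed group therefore sits on an atom outside both breaking bonds, directly next to C2, an end of the breaking C2-S3 bond. S3 departs with its two oxygen atoms as sulfur dioxide in both members. The four carbons C2, C9, C1 and C4 remain as a diene: butadiene in the hydrogen member, and the diene bearing the 3-furyl ring on C9 in the 3-furyl member.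

At 1.0 kcal/mol or less a gap counts as too close to call; the barriers are told in electronic energy, in the gas phase; either member's barrier starts from the reactant at its lowest located minimum; both levels are asked on one set of geometries, optimised at B3LYP-D3(BJ)/def2-SVP. The 3-furyl member comes to a barrier of 24.9 kcal/mol at M06-2X/def2-TZVP, the hydrogen member to one of 26.4 kcal/mol; between the two lies a gap of 1.5 kcal/mol, the 3-furyl member being the lower. At ωB97M-V/def2-TZVP the barrier is 23.8 kcal/mol for the 3-furyl member and 26.0 kcal/mol for the hydrogen member; the gap is 2.2 kcal/mol, and the lower barrier is the 3-furyl member's. Set against M06-2X/def2-TZVP, ωB97M-V/def2-TZVP moves the 3-furyl member's barrier by -1.1 kcal/mol and the hydrogen member's by -0.4 kcal/mol; with its sign, as the hydrogen member's barrier less the 3-furyl member's, the gap reads +1.5 kcal/mol and then +2.2 kcal/mol: a move of 0.7 kcal/mol. Taking the counted pairs of the class together, 240 pairs of 221 reactions, by size, the median move is 0.3 kcal/mol for a barrier and 0.2 kcal/mol for a gap, and eight gaps of ten move by 0.5 kcal/mol or less; of the 110 pairs whose gap is called at M06-2X/def2-TZVP, the order is kept at ωB97M-V/def2-TZVP by 98, turned round by none and too close to call for 12; the count holds this pair too. As for a further pair of this class, the gap at ωB97M-V/def2-TZVP is estimated as the gap at M06-2X/def2-TZVP, plus or minus 0.5 kcal/mol in eight cases of ten; the barriers themselves move somewhat further: 0.3 kcal/mol in the median against 0.2 kcal/mol, less than twice as far; what is counted is how the change of level carries through a pair, not the error of either level. With 0.7 kcal/mol, the move of this pair's gap lies beyond the 0.5 kcal/mol that eight of ten keep; the 3-furyl member has the lower barrier at M06-2X/def2-TZVP and at ωB97M-V/def2-TZVP alike: the order holds.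

How often such an estimate holds was counted on some computed cases of the class; for further cases it may hold less often.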